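`C[C:6](O)=[O:1].N[CH:9]=[CH2:5]`

Let us draw the ring in which everything happens: O1, C6, C9 and C5, four atoms, and that is also the ring the reacting atoms form at the transition state. Two of its edges are already there in the starting materials. C6-O1 is the carbonyl bond of the acid `C[C:6](=[O:1])O`, where C6 also carries a methyl group and a hydroxyl group. C9-C5 is the double bond of the enamine `[CH2:5]=[CH:9]N`, where C9 carries the amino group and C5 is the methylene end. With labels on the atoms the whole change is `C[C:6](O)=[O:1].N[CH:9]=[CH2:5]>>C[C:6]1(O)[O:1][CH2:5][CH:9]1N`.

The other two edges are missing. C6-C9 forms, which joins the carbonyl carbon to the carbon that bears the amino group. O1-C5 forms, which joins the carbonyl oxygen to the methylene end. C6-O1 drops to a single bond, and C9-C5 drops to a single bond. The product `CC1(O)OCC1N` is a ring of four atoms, one of them oxygen, with methyl and hydroxyl on one carbon and the amino group on its neighbour.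

So we write our questions beside the ring. How long are the two missing edges at different places along the path, and how much bond is in each? Where on the path does the transition state lie? Do the bonds change in one go or in separate episodes? And how high is the climb?

We need two conventions on the board. On energies: energies are given in electronic energy at B3LYP-D3(BJ)/def2-SVP in the gas phase, unless something else is named, and a barrier is counted from the complex of the two partners. On bonds: by bond order is meant the Wiberg bond order in the IAO basis.

Now we walk along the path from the reactant end and keep our eyes on the two open edges of the square. On the way up, 24% into the stretch of the path in which the bonds change, the electronic energy at B3LYP-D3(BJ)/def2-SVP in the gas phase stands at 76.3 kcal/mol above the complex of the two partners; C6-C9 is 2.10 Å long (bond order 0.19), O1-C5 is 2.01 Å long (0.16).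

Where is the top? The calculation finds that the transition state lies at 36% of the stretch of the path in which the bonds change. Judged by how far the bond changes have come, the transition state is early.

Next we look at the same two edges on the product side of the top, again at length and bond order for each. There, 48% into the stretch of the path in which the bonds change, the electronic energy at B3LYP-D3(BJ)/def2-SVP in the gas phase stands at 76.8 kcal/mol above the complex of the two partners; C6-C9 is 1.95 Å long (bond order 0.58), O1-C5 is 1.88 Å long (0.57).

For the two new bonds we can also ask where each one passes the midpoint of its own change. C6-C9 reaches half of its change at 40% of the stretch of the path in which the bonds change, and O1-C5 reaches half of its change at 43% of that stretch.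

What about episodes? Our answer from the computed bond orders is that along the path the bonds change in one stage.

That leaves the height of the climb. The top of this path corresponds to a barrier of 80.6 kcal/mol in electronic energy above the complex of the two partners at B3LYP-D3(BJ)/def2-SVP in the gas phase. On the same geometries, the second method yields a barrier of 76.4 kcal/mol in electronic energy above the complex of the two partners at ωB97M-V/def2-TZVP//B3LYP-D3(BJ)/def2-SVP in the gas phase.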